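In `CC[C:4]#[N+:2][CH2-:8].C1C[CH:3]=[CH:7]O1>>CC[C:4]1=[N:2][CH2:8][C@@H:7]2OCC[C@H:3]12`, an ethyl group sits on C4, N2 stands between C4 and the methylene end C8, and in the other molecule C7 carries the ring oxygen while C3 carries a ring methylene. Two bonds form, C4-C3 and C8-C7, while C3-C7 drops to a single bond and C4-N2 drops from a triple to a double bond. A new ring closes through C4, N2, C8, C7 and C3, and it shares C3-C7 with the oxygen ring.

The step drawn here, read from left to right, is a 1,3-dipolar cycloaddition of a nitrile ylide to an alkene.

The forecaster reasoned that a nitrile ylide would react best with an electron-poor alkene, and it judged this electron-rich alkene a poor frontier-orbital match in both directions. The high reactivity of the dipole should partly make up for that mismatch. Bending the linear ylide unit should cost some energy. The forecaster assumed that the orientation as drawn would add no penalty. On the energy of the whole step, the forecaster expected a release of energy, since a high-energy dipole and a pi bond would be traded for two carbon-carbon sigma bonds and a carbon-nitrogen double bond.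

Unless something else is named, barriers are counted from the separated molecules and given in electronic energy, in the gas phase, at ωB97M-V/def2-TZVP//B3LYP-D3(BJ)/def2-SVP. For the saddle point, the calculation finds a barrier that comes to 9.2 kcal/mol in electronic energy above the separated molecules at ωB97M-V/def2-TZVP//B3LYP-D3(BJ)/def2-SVP in the gas phase. The blind forecast of 11.0 kcal/mol for the barrier in electronic energy above the separated molecules at ωB97M-V/def2-TZVP//B3LYP-D3(BJ)/def2-SVP in the gas phase proved 1.8 kcal/mol too high, which counts as a hit.

The next term is the zero-point energy, and with it the step has a barrier that comes to 10.2 kcal/mol in electronic energy with zero-point energy above the separated molecules at ωB97M-V/def2-TZVP//B3LYP-D3(BJ)/def2-SVP in the gas phase. The thermal correction to enthalpy gives a barrier that comes to 9.7 kcal/mol in enthalpy above the separated molecules at ωB97M-V/def2-TZVP//B3LYP-D3(BJ)/def2-SVP in the gas phase.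

The quantity that enters the rate of a step is the barrier with the thermal motions of the molecules counted at a given temperature. The harmonic treatment gives a barrier that comes to 22.4 kcal/mol in free energy (harmonic, 1 atm) above the separated molecules at ωB97M-V/def2-TZVP//B3LYP-D3(BJ)/def2-SVP in the gas phase. The treatment of the low modes after Grimme gives a barrier that comes to 23.0 kcal/mol in free energy (low modes after Grimme, 1 atm) above the separated molecules at ωB97M-V/def2-TZVP//B3LYP-D3(BJ)/def2-SVP in the gas phase. In the other standard state, the harmonic treatment gives a barrier that comes to 20.6 kcal/mol in free energy (harmonic, 1 M) above the separated molecules at ωB97M-V/def2-TZVP//B3LYP-D3(BJ)/def2-SVP in the gas phase. The same standard state with the Grimme treatment gives a barrier that comes to 21.1 kcal/mol in free energy (low modes after Grimme, 1 M) above the separated molecules at ωB97M-V/def2-TZVP//B3LYP-D3(BJ)/def2-SVP in the gas phase.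

The count can also start at the minimum that the two molecules form on meeting, which gives a barrier that comes to 13.2 kcal/mol in electronic energy above the complex of the two partners at ωB97M-V/def2-TZVP//B3LYP-D3(BJ)/def2-SVP in the gas phase. From that same minimum, the Grimme treatment gives a barrier that comes to 14.5 kcal/mol in free energy (low modes after Grimme, 1 atm) above the complex of the two partners at ωB97M-V/def2-TZVP//B3LYP-D3(BJ)/def2-SVP in the gas phase.

The path ends with a reaction energy that comes to -74.8 kcal/mol in electronic energy between the minima at the two ends of the path at ωB97M-V/def2-TZVP//B3LYP-D3(BJ)/def2-SVP in the gas phase. The path also has a reaction energy that comes to -66.6 kcal/mol in electronic energy between the minima at the two ends of the path at B3LYP-D3(BJ)/def2-SVP in the gas phase. The step shows a reaction energy that comes to -78.8 kcal/mol in electronic energy between the separate, relaxed molecules of the two sides at ωB97M-V/def2-TZVP//B3LYP-D3(BJ)/def2-SVP in the gas phase. The blind forecast of -58.0 kcal/mol for the reaction energy in electronic energy between the separate, relaxed molecules of the two sides at ωB97M-V/def2-TZVP//B3LYP-D3(BJ)/def2-SVP in the gas phase proved 20.8 kcal/mol too high.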